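The forecaster reasoned that the amide carbon-oxygen unit would insert into the bond between the imine carbon and the acetyl carbon, with four atoms exchanging partners in one step. Let us put that on the board beside the structures. The reactant is `[H]/N=[C:1](/CC[C:3](N)=[O:9])[C:2](C)=O` and the product is `[H]/N=[C:1]1/CC[C:3]1(N)[O:9][C:2](C)=O`. We read the changes off the drawings: C3-C1 forms and closes a four-membered carbon ring, C2-O9 forms and gives the ester oxygen, and C2-C1 breaks. C3-O9, drawn double in the reactant, drops to a single bond in the product. The reacting atoms C1, C2, O9 and C3 make up a ring of four atoms at the saddle point.

Now the forecaster's argument for the height. The forecaster argued that the breaking bond joins two trigonal carbons and would get no help from polarisation. It reasoned that the product should pay for its small ring, and that it should give up the conjugation of imine and acetyl group. The forecaster held that the amide would give up its own stabilisation when its carbon turns tetrahedral, and that only the new carbon-oxygen bond of the ester would compensate in part. The forecaster concluded that a four-centre exchange of this kind should be costly.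

For the geometry, the forecaster thought that the acyl carbon should stay close enough to the imine carbon to be caught by the oxygen, so that the breaking bond would be stretched but uncleaved. The forecaster expected the ring-closing bond to be still long at that point. It reasoned that making and breaking would each be about equally advanced, so that the transition state should be central.

We turn to what the calculation gives, geometry before energy. The saddle point shows 2.13 Å for C3-C1 and 1.56 Å for C2-O9 and 2.10 Å for C2-C1 at the transition state. To say how far each bond has come we need a convention: the charges are IAO charges and the bond orders are of Wiberg's kind, in the IAO basis, at B3LYP-D3(BJ)/def2-SVP on the data set's geometries. On the ring-closing bond, C3-C1 stands at 33% of its change in bond order at the transition state, and on the acyl transfer to oxygen, C2-O9 stands at 62% of its change in bond order. For the bond that breaks, C2-C1 stands at 64% of its change in bond order. Setting the two acyl bonds side by side, C2-C1 and C2-O9 are about equally far along at the transition state. Across the set, the three forming and breaking bonds have made 53% of their change in bond order on average at the transition state, and the calculation gives a synchronicity of 0.81 at the transition state. The old carbonyl appears as C3-O9 with a bond order of 1.12 at the transition state.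

Now we need energies, and here is how we count them: the level is B3LYP-D3/TZVP in the gas phase and the energies are given in electronic energy, unless something else is named; a barrier is counted from the reactant as the data set optimised it on its own. The energies are the RGD1 data set's own, at B3LYP-D3/TZVP; the set assigned the saddle point to this reaction with a trained classifier and reports no path followed from it at a DFT level; bond orders and charges are ours, at B3LYP-D3(BJ)/def2-SVP on the data set's geometries. For the forward step the calculation gives a barrier of 72.2 kcal/mol in electronic energy at B3LYP-D3/TZVP in the gas phase (above the reactant as the data set optimised it on its own). Between the two sides it gives a reaction energy of 24.3 kcal/mol in electronic energy at B3LYP-D3/TZVP in the gas phase (between the molecules of the two sides, each as the data set optimised it on its own). For the way back it gives a reverse barrier of 47.9 kcal/mol in electronic energy at B3LYP-D3/TZVP in the gas phase (above the product as the data set optimised it on its own).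

We go through the board item by item. On the height: the blind forecast of 55.0 kcal/mol for the barrier in electronic energy at B3LYP-D3/TZVP in the gas phase (above the reactant as the data set optimised it on its own) came out 17.2 kcal/mol too low. On the ring-closing distance: the blind forecast of 2.10 Å for C3-C1 at the transition state came out 0.03 Å too short, which counts as a hit. On the bond that breaks: the forecast of 2.00 Å for C2-C1 came out 0.10 Å too short, which counts as a hit. On the look of the saddle point: the blind forecast that the transition state would be central holds: this is a central transition state.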